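The bonds to make and break carry their atom labels in `CC[N+:4](=[CH2:2])[O-:5].C[CH:3]=[S:9]>>CC[N:4]1[CH2:2][S:9][C@H:3](C)[O:5]1`.

As drawn, from left to right, this step is a 1,3-dipolar cycloaddition of a nitrone to a thiocarbonyl group.

What is new on the product side? C2-S9 is a new bond, and O5-C3 is a new bond.

What is gone? C2-N4 drops to a single bond, and S9-C3 drops to a single bond. Each loses its second link, and no atom leaves its partner.

What are the two molecules on the left? One is the nitrone: C2 is a methylene end double-bonded to N4, and N4 carries an ethyl group and O5, with a formal plus charge on N4 and a formal minus charge on O5. The other is the thiocarbonyl compound: C3 is double-bonded to S9 and bears a methyl group and one hydrogen.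

What stands on the right? One molecule with no formal charges, a five-membered ring of N4, C2, S9, C3 and O5. C3 is now a stereocentre, drawn with one defined configuration.

A reaction energy is the difference between the separate, relaxed molecules of the two sides; the geometries come from B3LYP-D3(BJ)/def2-SVP and stay the same at both levels; all energies are electronic energies in the gas phase.

This step's reaction energy reads -30.9 kcal/mol at B3LYP-D3(BJ)/def2-SVP and -25.6 kcal/mol at B3LYP-D3(BJ)/def2-TZVP: the reaction energy shifts by +5.3 kcal/mol.

Over 40 counted steps of this class, the shift has a median of +5.3 kcal/mol, eight of ten from +4.3 kcal/mol to +7.0 kcal/mol; this step, one of those counted, lies inside that span.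

Given a further step of the class, add 5.3 kcal/mol to its reaction energy at B3LYP-D3(BJ)/def2-SVP to estimate the one at B3LYP-D3(BJ)/def2-TZVP, with a margin of 1.7 kcal/mol, as far as that span reaches from the median; what the margin covers is the shift's spread among the counted steps, not the error of either level.

Worked on this step, -30.9 kcal/mol plus 5.3 kcal/mol makes -25.6 kcal/mol: the value at B3LYP-D3(BJ)/def2-TZVP, to the tenth.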